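What could the forecaster see, and what could it not? It could see the structures, the bonds that change, the level and the medium, and it could see no number of the calculation. The reaction as drawn is `[CH3:9][O:2][CH3:4].NC[N:3]=[CH2:8]>>[O:2]=[CH2:9].NC[N:3]([CH3:8])[CH3:4]`. Partner A is `[CH3:9][O:2][CH3:4]`, which bears O2, C4, H9 and C9, and partner B is `[CH2:8]=[N:3]CN`, which bears N3 and C8. Anyone can read the changes off this drawing. C4-O2 breaks and N3-C4 forms, so a methyl group passes from oxygen to nitrogen. C9-H9 breaks and C8-H9 forms, so a hydrogen passes from one carbon to another. As drawn, C9-O2 rises to a double bond and C8-N3 drops to a single bond. The reacting atoms form a ring of six atoms at the transition state.

What can be argued from that alone? The forecaster reasoned that C4 would have to pass between O2 and N3 with partial bonds to both. It reasoned that carbon would have no low-lying orbital to hold such a bridge cheaply. The forecaster inferred that both partial bonds would be long and weak. It judged the oxygen a poor leaving group. The forecaster argued that the methyl transfer would be the main cost. It thought that H9 would move with hydridic character. The forecaster reasoned that the oxygen would activate C9 only modestly. It reasoned that the bonds traded would leave the step close to thermoneutral. The forecaster concluded that the transition state would be central. It guessed a figure for each of the two bonds at C4, with N3-C4 slightly the longer. The forecaster guessed a figure for the barrier as well.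

Each of those claims needs its own test. What has to be known next is where C4 stands between O2 and N3. The path takes N3-C4 to N3-C4 at 1.45 Å at the product end of the path, and the optimised structure has N3-C4 at 1.98 Å at the transition state. The forecast of 2.15 Å for N3-C4 was 0.17 Å too long. The other bond needs the same two readings. The path begins with C4-O2 at 1.41 Å at the reactant end of the path, and the same structure has C4-O2 at 2.03 Å at the transition state. The forecast of 2.05 Å for C4-O2 was 0.02 Å too long, which counts as a hit.

And what of H9, the other atom in transit? The bond it must leave begins with C9-H9 at 1.11 Å at the reactant end of the path and stands at C9-H9 at 1.13 Å at the transition state. On the receiving side the structure has C8-H9 at 2.32 Å, and the path ends with C8-H9 at 1.10 Å at the product end of the path.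

Geometry leaves the price of all this open, and an energy scale has to be fixed before any price can be named. Here the level is ωB97M-V/def2-TZVP//B3LYP-D3(BJ)/def2-SVP in the gas phase and the energies are given in electronic energy, unless something else is named; a barrier is counted from the complex of the two partners. A figure from the separated molecules comes in a 70.3 kcal/mol barrier in electronic energy above the separated molecules at B3LYP-D3(BJ)/def2-SVP in the gas phase. The figure to test is an 83.3 kcal/mol barrier in electronic energy above the complex of the two partners at ωB97M-V/def2-TZVP//B3LYP-D3(BJ)/def2-SVP in the gas phase. The blind forecast of 56.0 kcal/mol for the barrier in electronic energy above the complex of the two partners at ωB97M-V/def2-TZVP//B3LYP-D3(BJ)/def2-SVP in the gas phase was 27.3 kcal/mol too low.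

What does that climb pay for? The electronic distortion energy of partner B at B3LYP-D3(BJ)/def2-SVP in the gas phase, 5.3 kcal/mol, is smaller than that of partner A, 73.0 kcal/mol. Against this stands an electronic interaction energy of -8.1 kcal/mol between the two distorted partners at the transition state at B3LYP-D3(BJ)/def2-SVP in the gas phase. How do the frontier orbitals of the partners compare? The gap from the HOMO of partner A to the LUMO of partner B at B3LYP-D3(BJ)/def2-SVP, 6.8 eV, is smaller than the gap from the HOMO of partner B to the LUMO of partner A at B3LYP-D3(BJ)/def2-SVP, 8.1 eV. And what is the balance between the two ends of the step? The calculation puts it at a -7.6 kcal/mol reaction energy in electronic energy between the minima at the two ends of the path at ωB97M-V/def2-TZVP//B3LYP-D3(BJ)/def2-SVP in the gas phase. At this level and between these minima, the step runs further downhill than the forecaster's guess of close to thermoneutral.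

How much bonding remains at the distances given above? To answer that, a measure has to be named: the bond orders are of Wiberg's kind, in the IAO basis and the charges are IAO charges, at B3LYP-D3(BJ)/def2-SVP. Around C4 the optimised structure has an N3-C4 bond order of 0.47 at the transition state and a C4-O2 bond order of 0.43. Around H9 it has a C9-H9 bond order of 0.90 and a C8-H9 bond order of 0.04. The two remaining bonds on the list come to a C9-O2 bond order of 1.11 and a C8-N3 bond order of 1.84.

Does electron density shift on the atoms at either side of C4? At the oxygen the path has O2 with a charge of -0.37 e at the reactant end of the path and O2 with a charge of -0.55 e at the transition state. At the nitrogen it has N3 with a charge of -0.27 e at the reactant end of the path and N3 with a charge of -0.12 e at the transition state.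

What carries the system over the top? That motion comes with a single imaginary frequency of 656i cm-1. N3-C4 makes up 59% of the stretching of the four forming and breaking bonds in the imaginary mode, and C4-O2 makes up 38% of the stretching of the four forming and breaking bonds in the imaginary mode. For the hydrogen, C9-H9 makes up 1% of the stretching of the four forming and breaking bonds in the imaginary mode, and C8-H9 makes up 3% of the stretching of the four forming and breaking bonds in the imaginary mode.

Which changes run with which? Along the path C9-H9 lags behind C4-O2, and along the path C9-H9 lags behind N3-C4. For the hydrogen's two bonds, along the path C9-H9 and C8-H9 change together. How is the whole path built? The path runs in two stages through a single transition state, with no minimum between them.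

The last question is how far each bond has come. N3-C4 has covered 46% of the way to its product bond order at the transition state, and C4-O2 has covered 56% of the way to its product bond order. C9-H9 has covered 5% of the way to its product bond order, and C8-H9 has covered 4% of the way to its product bond order. On average the four forming and breaking bonds stand at 28% of their change in bond order. The blind forecast that the transition state would be central does not hold: this is an early transition state.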